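What has to be made and broken in `C[C:1](C)(/[CH:3]=[CH:8]/[N+](=O)[O-])[S:5][C:4]#[N:6]>>C[C:1](C)=[CH:3][C@@H:8]([N+](=O)[O-])[N:6]=[C:4]=[S:5]`? N6-C8 forms and S5-C1 breaks. S5 is bonded to C1, which bears two methyl groups, and to C4, the carbon of the cyano group; the nitro group stands on C8. Reading the two sides of the drawing, C3-C8 drops to a single bond, C4-N6 drops from a triple to a double bond, C1-C3 rises to a double bond and C4-S5 rises to a double bond. The step drawn here, read from left to right, is a [3,3]-sigmatropic rearrangement of an allylic cyanate or thiocyanate to an isocyanate or isothiocyanate.

At the saddle point the reacting atoms form a ring of six atoms: C1, C3, C8, N6, C4 and S5. That saddle point and the minima on both sides were optimised at B3LYP-D3(BJ)/def2-SVP, in the gas phase. How high does the saddle point stand above the reactant? How far does that number differ from one level to another? And what of the reaction energy?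

A careful reader asks for the terms of any energy: what follows is electronic energy at B3LYP-D3(BJ)/def2-SVP in the gas phase, with each barrier counted from the reactant at its lowest located minimum, wherever nothing else is named. On those terms the step has a barrier of 18.1 kcal/mol above the reactant at its lowest located minimum, in electronic energy at B3LYP-D3(BJ)/def2-SVP in the gas phase. Is that figure a property of the step alone, or of the level as well? Every other level here is a single point on the structures already optimised, and each has to be asked in turn. The first single point brings a barrier of 26.4 kcal/mol above the reactant at its lowest located minimum, in electronic energy at M06-2X/6-31G(d)//B3LYP-D3(BJ)/def2-SVP in the gas phase. The second stands at a barrier of 22.8 kcal/mol above the reactant at its lowest located minimum, in electronic energy at PBE0-D3(BJ)/def2-TZVP//B3LYP-D3(BJ)/def2-SVP in the gas phase. A third returns a barrier of 25.7 kcal/mol above the reactant at its lowest located minimum, in electronic energy at ωB97X-D/def2-SVP//B3LYP-D3(BJ)/def2-SVP in the gas phase. The fourth, a change of basis set alone from the third, gives a barrier of 26.3 kcal/mol above the reactant at its lowest located minimum, in electronic energy at ωB97X-D/6-311+G(d,p)//B3LYP-D3(BJ)/def2-SVP in the gas phase.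

Now the reaction energies. Where does the product stand against the reactant? The level of the geometry yields a reaction energy that comes to -12.9 kcal/mol between the reactant and the product, each at its lowest located minimum, in electronic energy at B3LYP-D3(BJ)/def2-SVP in the gas phase. The four single points, taken in the same order, open with a reaction energy that comes to -7.5 kcal/mol between the reactant and the product, each at its lowest located minimum, in electronic energy at M06-2X/6-31G(d)//B3LYP-D3(BJ)/def2-SVP in the gas phase. Next comes a reaction energy that comes to -9.1 kcal/mol between the reactant and the product, each at its lowest located minimum, in electronic energy at PBE0-D3(BJ)/def2-TZVP//B3LYP-D3(BJ)/def2-SVP in the gas phase. The third has a reaction energy that comes to -12.7 kcal/mol between the reactant and the product, each at its lowest located minimum, in electronic energy at ωB97X-D/def2-SVP//B3LYP-D3(BJ)/def2-SVP in the gas phase. The fourth has a reaction energy that comes to -8.5 kcal/mol between the reactant and the product, each at its lowest located minimum, in electronic energy at ωB97X-D/6-311+G(d,p)//B3LYP-D3(BJ)/def2-SVP in the gas phase.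

One question remains: how large is each difference in the barrier, measured from the level of the geometry? Going from B3LYP-D3(BJ)/def2-SVP to M06-2X/6-31G(d)//B3LYP-D3(BJ)/def2-SVP, in electronic energy in the gas phase, raises the barrier, counted from the reactant at its lowest located minimum, by 8.3 kcal/mol. For the second single point, going from B3LYP-D3(BJ)/def2-SVP to PBE0-D3(BJ)/def2-TZVP//B3LYP-D3(BJ)/def2-SVP, in electronic energy in the gas phase, raises the barrier, counted from the reactant at its lowest located minimum, by 4.7 kcal/mol. With the third, going from B3LYP-D3(BJ)/def2-SVP to ωB97X-D/def2-SVP//B3LYP-D3(BJ)/def2-SVP, in electronic energy in the gas phase, raises the barrier, counted from the reactant at its lowest located minimum, by 7.6 kcal/mol. Lastly, going from B3LYP-D3(BJ)/def2-SVP to ωB97X-D/6-311+G(d,p)//B3LYP-D3(BJ)/def2-SVP, in electronic energy in the gas phase, raises the barrier, counted from the reactant at its lowest located minimum, by 8.2 kcal/mol.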